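`[CH2:3]=[N+:5]=[N-:9].C/[CH:2]=[CH:7]/C>>C[C@H:2]1[CH2:3][N:5]=[N:9][C@@H:7]1C`

`[CH2:3]=[N+:5]=[N-:9].CS/[CH:7]=[CH:2]/C>>CS[C@@H:7]1[N:9]=[N:5][CH2:3][C@H:2]1C`

Each of the two reactions drawn here, read from left to right, is a 1,3-dipolar cycloaddition of a diazo compound to an alkene.

The methyl member and the methylthio member start from one and the same molecule, diazomethane, `[CH2:3]=[N+:5]=[N-:9]`, whose chain runs from the methylene carbon C3 through the central nitrogen N5, with its formal positive charge, to the terminal nitrogen N9, with its formal negative charge. Its partner in each case is an alkene with a double bond between C2 and C7, and C2 bears a methyl group in both. Two bonds form in each reaction: C3-C2 and N9-C7. C3-N5 drops to a single bond, and C2-C7 drops to a single bond; no bond breaks outright as drawn. The one group that is changed sits on C7: a methyl group in the methyl member, a methylthio group, bound through sulfur, in the methylthio member. C7 is itself an atom that gains a bond, the one to N9. Each product is a ring of five atoms, C2, C3, N5, N9 and C7, with a double bond between the two nitrogens.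

The barriers are given at B3LYP-D3(BJ)/def2-SVP, in the gas phase, all of them; which barrier is the lower is said only for gaps over 1.0 kcal/mol; either member's barrier starts from the separated molecules; both kinds of energy are computed on one set of geometries, optimised at B3LYP-D3(BJ)/def2-SVP, with the harmonic frequencies from there; 298.15 K and 1 atm, ideal gas, are the conditions of the free energies; from two separated molecules a barrier in free energy also counts the free motion that is lost when the two move as one at the saddle point, which the electronic energy leaves out.

The methyl member comes to a barrier of 15.4 kcal/mol in electronic energy, the methylthio member to one of 13.3 kcal/mol; the methylthio member's is the lower by 2.1 kcal/mol.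

The methyl member's barrier stands at 28.2 kcal/mol and the methylthio member's at 26.8 kcal/mol in free energy; the methylthio member's is the lower by 1.4 kcal/mol.

The barriers move by +12.8 kcal/mol for the methyl member and by +13.5 kcal/mol for the methylthio member between electronic energy and free energy; the methylthio member's barrier less the methyl member's makes a gap of -2.1 kcal/mol before the change and of -1.4 kcal/mol after, a move of 0.7 kcal/mol.

Over 124 counted pairs, made of 143 reactions of this class, the sizes of the moves have these medians: 13.7 kcal/mol for a barrier, 0.5 kcal/mol for a gap; for eight of ten gaps the move is 1.0 kcal/mol or less; 103 of the pairs have a gap that is called in electronic energy: in free energy the order is kept in 100 of these, turned round in none and too close to call in 3; this pair is among those counted.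

Should a further pair of this class come up, take the gap in electronic energy as the estimate of the gap in free energy, usually to within 1.0 kcal/mol; a single barrier is another matter: its median move, 13.7 kcal/mol, is at least twice the gap's, 0.5 kcal/mol; these numbers leave aside how near the harmonic treatment comes to the truth.

This pair's gap moves by 0.7 kcal/mol, within the allowance of 1.0 kcal/mol; and the order stands: the lower barrier is the methylthio member's in electronic energy and in free energy.

How often such an estimate holds was counted on some computed cases of the class; for further cases it may hold less often.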